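Student: How close can somebody come to this ring closure from the drawings alone, and how far off was the one who tried?

Let us begin with what the forecaster could see, and what not. It saw the two drawn molecules, the bonds that change, the level, the medium and what was asked. It saw no length, no bond order and no energy of the calculation. The whole reaction is `C/[N+:6]([CH2-:8])=[CH:2]\C#N.C[Se][CH:9]=[CH2:5]>>C[Se][C@H:9]1[CH2:8][N:6](C)[C@@H:2](C#N)[CH2:5]1`, and partner A is `[CH2-:8]/[N+:6](C)=[CH:2]/C#N`, which bears C2, N6 and C8, and partner B is `[CH2:5]=[CH:9][Se]C`, which bears C5 and C9. In partner A the nitrogen N6 carries a formal positive charge and a methyl group. On one side of N6 stands the methylene end C8 with its formal negative charge, on the other side C2, which bears the cyano group. In partner B the selenomethyl group stands on C9, and C5 is the free methylene end of the double bond. C2-C5 forms and C8-C9 forms, so a ring of five atoms closes, the ring drawn in `C[Se][C@@H]1C[C@H](C#N)N(C)C1`. The transition state that was located has the endo shape.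

Now the reasoning from the structures. The forecaster reasoned that the cyano group would pull the empty orbital of the ylide down and gather its weight on C2, but was probably mistaken about that weight, which should be larger on the far end, C8. It thought that the lone pairs of selenium would push the filled orbital of the alkene up and gather its weight on C5. From these two ideas it expected the contact of C2 with C5 to be the leading one, and it expected C2-C5 to be clearly the shorter of the two forming bonds at the saddle point. C8-C9 should stay the longer one, the forecaster argued, because C8 is a plain methylene end and C9 carries the large selenium group. For the barrier, the forecaster judged that the cyano group would make the ylide less reactive and that selenium would help the alkene only mildly. It expected the cost of bringing two free molecules together to weigh on the free energy as well. With both bonds still long in its picture, the forecaster concluded that the transition state should lie early.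

What does the optimised saddle point look like? Take the bond next to the cyano group: the geometry has a C2-C5 distance of 2.40 Å at the transition state. On this length, the forecast of 2.15 Å for C2-C5 came out 0.25 Å too short. The bond at the selenium-bearing carbon comes next, and the same structure shows a C8-C9 distance of 2.40 Å. The forecast of 2.45 Å for C8-C9 came out 0.05 Å too long, which counts as a hit. For scale, the finished ring has a C2-C5 distance of 1.56 Å at the product end of the path and a C8-C9 distance of 1.56 Å.

Lengths are one way to ask how far a bond has come; bond orders are another. A word on terms: by bond order is meant the Wiberg bond order in the IAO basis, by charge the IAO charge, at B3LYP-D3(BJ)/def2-SVP. Counted in this way, the bond order of C2-C5 at the transition state, 0.27, and that of C8-C9, 0.28, are about the same. Set against the finished ring, on average the two forming bonds stand at 25% of their change in bond order at the transition state. As to where the saddle point lies along the path, the blind forecast that the transition state would be early holds: this is an early transition state.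

A look at the two partners taken apart helps before the barrier itself, and that calls for a convention on energies: the level is ωB97M-V/def2-TZVP//B3LYP-D3(BJ)/def2-SVP in the gas phase and the energies are given in free energy (harmonic, 1 atm), unless something else is named; a barrier is counted from the separated molecules. Bending each partner into shape costs energy, and their contact pays energy back: the 7.8 kcal/mol of electronic energy to distort partner A, the 8.2 kcal/mol of electronic energy to distort partner B and the electronic interaction energy of -17.9 kcal/mol between them add up to the barrier of -1.9 kcal/mol in electronic energy above the separated molecules at B3LYP-D3(BJ)/def2-SVP in the gas phase. Electrons move between them too, since partner A has given up 0.12 e of charge at the transition state.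

That leaves the height of the climb in free energy, the quantity that was asked for. For the approach of partner A and partner B the calculation arrives at a barrier of 14.7 kcal/mol in free energy (harmonic, 1 atm) above the separated molecules at ωB97M-V/def2-TZVP//B3LYP-D3(BJ)/def2-SVP in the gas phase. Against that number, the blind forecast of 22.0 kcal/mol for the barrier in free energy (harmonic, 1 atm) above the separated molecules at ωB97M-V/def2-TZVP//B3LYP-D3(BJ)/def2-SVP in the gas phase came out 7.3 kcal/mol too high.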